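Start at the reactant end of the path, before any bond has started to change, with the whole step written out: `CC(C)C[C:1](=[O:8])[N:7](C)[SiH:2](C)C>>CC(C)C/[C:1]([O:8][SiH:2](C)C)=[N:7]\C`. As drawn, from left to right, this step is a 1,3-shift of a silyl group from nitrogen to oxygen.

Note to self, left side. This molecule is an amide whose nitrogen carries a silyl group. C1 is the carbonyl carbon: it has a double bond to O8, a single bond to N7, and an isobutyl group attached through its methylene end. The carbon bonded to C1 is that methylene carbon; its neighbour in the chain is a methine carbon with two methyl groups. N7 has three neighbours: C1, a methyl group and Si2. Si2 has four: N7, one hydrogen and two methyl groups. So the group on the move is a dimethylsilyl group. O8 has a single neighbour on this side, C1. No atom carries a formal charge in the drawing, on either side.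

Right side. This molecule is a silyl imidate. C1 still holds the isobutyl group, O8 now links C1 and Si2, and N7 has two neighbours, C1 and its methyl group.

Now the bonds, one at a time. Si2-O8 forms. Si2-N7 breaks. These two bonds share Si2, and they are the bonds drawn as forming and breaking. In the same step, N7-C1 rises to a double bond and C1-O8 drops to a single bond. Silicon begins on N7 and ends on O8, and both of those atoms are bonded to C1 on both sides of the arrow.

What stays put: the isobutyl group stands on C1 at both ends, the methyl group stands on N7 at both ends, and the hydrogen and two methyl groups stand on Si2 at both ends. No hydrogen changes its atom. Each side has exactly one drawn double bond, and it stands at C1 in both: to O8 on the left, to N7 on the right.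

Energies are electronic, at B3LYP-D3(BJ)/def2-SVP in the gas phase, counted from the minimum at the reactant end of the path; how far a bond has come means the share made of its change in Wiberg bond order between the path's two ends. 16.1 kcal/mol up to the saddle point, +4.9 kcal/mol from end to end of the path. The saddle point in numbers: Si2-O8 1.94 Å (bond order 0.44) and Si2-N7 2.06 Å (bond order 0.44). The 162 steps of its class, computed alike, have a median of 52% for how far the two forming and breaking bonds have come at the saddle point, and eight of ten lie between 48% and 54%; here it is 53% on the mean: this step lies at the upper edge of that span, within a point of its end. Halved at the median of their reaction energies, +4.6 kcal/mol, these steps show a median of 50% at the saddle points of the less uphill half and of 53% in the other half: 3 points apart, the less uphill half the less far along, but step by step the tie is weak (a correlation of +0.47 between reaction energy and progress; under +0.50): in this class the two halves do not part clearly; this step is of the more uphill half. Three classes, computed alike and ordered by their median reaction energies, each with that median and, behind it, the median of how far the bonds have come at its saddle points: a 1,3-dipolar cycloaddition of an azimine to an alkyne, 417 steps: -50.3 kcal/mol, 30%; a 1,3-dipolar cycloaddition of an azide to an alkene, 507 steps: -20.3 kcal/mol, 35%; this step's class, 162 steps: +4.6 kcal/mol, 52%. A next step of this step's class has 4 points to allow for around the class's median: eight of ten or more of its steps keep within that.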